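`O=C1CC[N+:6](=[CH2:2])[N-:4]1.C[CH:7]=[CH2:9]>>C[C@@H:7]1[N:4]2C(=O)CC[N:6]2[CH2:2][CH2:9]1`

`O=C1CC[N+:6](=[CH2:2])[N-:4]1.C1CC1[CH:7]=[CH2:9]>>O=C1CC[N:6]2[CH2:2][CH2:9][C@H:7](C3CC3)[N:4]12`

The two reactions drawn here belong to one class: read from left to right, each is a 1,3-dipolar cycloaddition of an azomethine imine to an alkene.

The same azomethine imine stands in the methyl member and in the cyclopropyl member. It is built on a five-membered ring of two adjacent nitrogen atoms, two methylene groups and a carbonyl group. The ring nitrogen N6 carries the positive formal charge and a double bond to the exocyclic methylene carbon C2; N4 carries the negative formal charge and is bonded to the carbonyl carbon. The partner in each reaction is a terminal alkene with a methylene end, C9, and a substituted end, C7: propene in the methyl member, vinylcyclopropane in the cyclopropyl member. In both reactions two bonds form, C2-C9 and N4-C7, in the same step; C2-N6 drops to a single bond, and C9-C7 drops to a single bond. The one group that is changed sits on C7, an atom of a new bond: a methyl group in the methyl member, a cyclopropyl ring in the cyclopropyl member. Each product is bicyclic: two five-membered rings share the nitrogen-nitrogen bond. One ring keeps the carbonyl group; the other runs from N6 through C2, C9 and C7 to N4.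

Either member's barrier starts from the separated molecules; the geometries come from the gas phase for both media; which barrier is the lower is said only for gaps over 1.0 kcal/mol; electronic energy and the level B3LYP-D3(BJ)/def2-SVP apply to every barrier here. In the gas phase one finds a barrier of 3.5 kcal/mol for the methyl member and of 2.2 kcal/mol for the cyclopropyl member: the cyclopropyl member has the lower barrier, by 1.3 kcal/mol. The methyl member's barrier stands at 7.6 kcal/mol and the cyclopropyl member's at 6.6 kcal/mol in a conductor-like polarizable continuum model of acetonitrile; at 1.0 kcal/mol apart the two are too close to call. Between the gas phase and the conductor-like model of acetonitrile the two barriers move by +4.1 kcal/mol (the methyl member) and +4.4 kcal/mol (the cyclopropyl member); the gap between the two, counted as the cyclopropyl member's barrier less the methyl member's, changes from -1.3 kcal/mol to -1.0 kcal/mol, by 0.3 kcal/mol. Over 94 counted pairs, made of 113 reactions of this class, by size, the median move is 4.1 kcal/mol for a barrier and 0.8 kcal/mol for a gap, and eight gaps of ten move by 1.5 kcal/mol or less; the order that is called in the gas phase, in 63 pairs, stands in the conductor-like model of acetonitrile in 54, is turned round in none and is too close to call in 9; the class's count takes in this pair too. Should a further pair of this class come up, the gap in the gas phase stands for the gap in the conductor-like model of acetonitrile, give or take 1.5 kcal/mol in eight cases of ten; against a gap's 0.8 kcal/mol, a barrier's own median move is 4.1 kcal/mol: twice as much or more; none of these numbers says how accurate the continuum model is. With 0.3 kcal/mol, the move of this pair's gap lies within the allowance of 1.5 kcal/mol; the cyclopropyl member has the lower barrier in the gas phase; in the conductor-like model of acetonitrile the two are too close to call.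

How often such an estimate holds was counted on some computed cases of the class; for further cases it may hold less often.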